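`C[C@@H:8]1[CH:5]=[C:3](C(F)(F)F)[CH2:7][S:6]1(=O)=O>>C/[CH:8]=[CH:5]/[C:3](C(F)(F)F)=[CH2:7].O=[S:6]=O`

`C[C@H:8]1[CH:5]=[C:3](C2CCC2)[CH2:7][S:6]1(=O)=O>>C/[CH:8]=[CH:5]/[C:3](C1CCC1)=[CH2:7].O=[S:6]=O`

The two reactions shown share their class: either one, taken from left to right as drawn, is a cheletropic loss of sulfur dioxide from a 3-sulfolene to a diene.

In the trifluoromethyl member and the cyclobutyl member alike, the left-hand side is one molecule, a five-membered ring of four carbon atoms and one sulfur atom, and the right-hand side is two molecules, an open-chain diene and sulfur dioxide. In both members S6 is bonded on the left-hand side to C7 and to C8, and C8 bears a methyl group. C8-S6 and C7-S6 are gone on the right-hand side, so the ring is open and S6 stands in sulfur dioxide. No bond appears between atoms that were unbonded on the left-hand side. C8-C5 rises to a double bond, C3-C7 rises to a double bond, and C5-C3 drops to a single bond. The one group that is changed stands on C3: the trifluoromethyl group in the trifluoromethyl member, the cyclobutyl group in the cyclobutyl member. On the left-hand side, C3 is a ring atom with bonds that change, and it lies next to C7, which is bonded to S6. On the right-hand side, the group stands on the same C3, an inner carbon of the diene between C5 and the methylene end C7.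

Structures are not part of the comparison: reactants and products are those optimised at B3LYP-D3(BJ)/def2-SVP for both levels; for both members the reaction energy is taken between the separate, relaxed molecules of the two sides, right-hand side less left-hand side; a difference of 1.0 kcal/mol or less is too close to call; above that, the lower reaction energy is the more negative or less positive one; the reaction energies compared are electronic ones, for the gas phase.

Taken at M06-2X/def2-TZVP, the reaction energy is 15.2 kcal/mol in the trifluoromethyl member's case and 17.9 kcal/mol in the cyclobutyl member's: the trifluoromethyl member is lower in reaction energy by 2.7 kcal/mol.

At ωB97M-V/def2-TZVP the reaction energy of the trifluoromethyl member is 16.4 kcal/mol and that of the cyclobutyl member 18.8 kcal/mol; the two differ by 2.4 kcal/mol, with the trifluoromethyl member the lower.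

The difference, the cyclobutyl member's reaction energy less the trifluoromethyl member's, is itself a reaction energy: that of a formal exchange, the cyclobutyl member's reaction run forwards and the trifluoromethyl member's run backwards.

The shifts from M06-2X/def2-TZVP to ωB97M-V/def2-TZVP are +1.2 kcal/mol (the trifluoromethyl member) and +0.9 kcal/mol (the cyclobutyl member); with its sign, the difference is +2.7 kcal/mol before and +2.4 kcal/mol after the change, 0.3 kcal/mol apart.

For this class the count runs over 438 pairs, which draw on 294 reactions: 0.2 kcal/mol is the median size of a difference's change, 0.9 kcal/mol that of a reaction energy's shift; in eight pairs out of ten the change is 0.5 kcal/mol or less; a lower member is named at M06-2X/def2-TZVP in 333 pairs; at ωB97M-V/def2-TZVP that member stays lower in 314, gives way in none, and the call is too close in 19; the pairs counted for the class include this pair.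

In the case of one more pair from this class, take the difference at ωB97M-V/def2-TZVP to be its value at M06-2X/def2-TZVP: within 0.5 kcal/mol of that value eight times out of ten; of the 333 ranked pairs the ranking survives in 314; single reaction energies are shifted at least twice as much, 0.9 kcal/mol against 0.2 kcal/mol in the median; the counts compare one setting with the other and give no verdict on either level.

Held against that rule, this pair's difference changes by 0.3 kcal/mol, within the rule's 0.5 kcal/mol; the ranking is the same both times: the trifluoromethyl member lies lower at M06-2X/def2-TZVP and at ωB97M-V/def2-TZVP.

How often such an estimate holds was counted on some computed cases of the class; for further cases it may hold less often.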